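What could the forecaster see? The two structures, the list of bonds that change, the method and the medium. It saw no number. I put myself in the same seat and read the drawing.

The reactant is `C/[C:2](O)=[C:8](N)/[CH:5]=[CH:1]\N`. The product is `C[C@:2]1(O)[C@H:1](N)[CH:5]=[C:8]1N`. Four carbons carry the change: C2, C8, C5 and C1, bonded in that chain. C2 bears a methyl group and a hydroxy group. C8 bears an amino group. C1 bears an amino group and a hydrogen. In the product C2-C1 forms, so a ring of four atoms closes. C2-C8 drops to a single bond. C8-C5 rises to a double bond. C5-C1 drops to a single bond. That is the whole bookkeeping.

Now the forecast. The forecaster reasoned that closing a small ring and giving up the conjugation over four carbons should cost energy. It expected the groups on the two chain ends to get in each other's way as the ends approach, and it thought that this would add to the barrier. The forecaster argued that the hydroxy group and the two amino groups push electrons into the chain, and it expected this to soften the barrier. Weighing the two, it guessed a barrier that would lie below that of an unsubstituted chain. The forecaster held that the product should lie above the reactant. From that it inferred that the transition state would be late, with a C2-C1 contact expected to be already tight.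

Now the calculation. I take the geometry of the saddle point before any energy. The calculation gives C2-C1 at 2.26 Å at the transition state. To go beyond a distance I need a convention: the charges are IAO charges and the bond orders are of Wiberg's kind, in the IAO basis, at B3LYP-D3(BJ)/def2-SVP on the data set's geometries. With it, the calculation gives C2-C1 with a bond order of 0.47 at the transition state. Around the ring it gives C2-C8 with a bond order of 1.22, C8-C5 with a bond order of 1.48 and C5-C1 with a bond order of 1.31. On how far the new bond has come: C2-C1 has made 47% of its change in bond order. The two ring-closing carbons carry, by the calculation, 0.15 e on C2 and -0.01 e on C1.

Next I need energies, and a convention for them: what follows is electronic energy at B3LYP-D3/TZVP in the gas phase wherever nothing else is named, with each barrier counted from the reactant as the data set optimised it on its own. The energies are the RGD1 data set's own, at B3LYP-D3/TZVP; the set assigned the saddle point to this reaction with a trained classifier and reports no path followed from it at a DFT level; bond orders and charges are ours, at B3LYP-D3(BJ)/def2-SVP on the data set's geometries. For the closure the calculation gives a barrier of 56.7 kcal/mol in electronic energy at B3LYP-D3/TZVP in the gas phase (above the reactant as the data set optimised it on its own). Between the two sides it gives a reaction energy of 12.1 kcal/mol in electronic energy at B3LYP-D3/TZVP in the gas phase (between the molecules of the two sides, each as the data set optimised it on its own). For the way back, the ring opening, it gives a reverse barrier of 44.6 kcal/mol in electronic energy at B3LYP-D3/TZVP in the gas phase (above the product as the data set optimised it on its own).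

Now the verdicts, one item each. On the height: the blind forecast of 39.0 kcal/mol for the barrier in electronic energy at B3LYP-D3/TZVP in the gas phase (above the reactant as the data set optimised it on its own) came out 17.7 kcal/mol too low. On the new bond's length: the blind forecast of 2.15 Å for C2-C1 at the transition state came out 0.11 Å too short, which counts as a hit. On where the saddle point stands between the two sides: the blind forecast that the transition state would be late does not hold: this is a central transition state.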